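Start with what is drawn on the board: `c1(C(=O)c2cc(ccc2)[C@H](C)[OH:4])c(c(C)nc(O)c1N(C)C)CC.c1c(N(C)C)cc[n+:9]([C:5](C)=O)c1.[O-:1]C(C(C)C)=O>>c1(c(c(c(CC)c(n1)C)C(c1cccc(c1)[C@@H]([O:4][C:5](C)=O)C)=O)N(C)C)O.CC(C(=O)[OH:1])C.c1(cc[n:9]cc1)N(C)C`. Take the left side species by species. The substrate carries a secondary alcohol on a benzene ring, with H4 on O4. The acetyl dimethylaminopyridinium has the acetyl carbon C5 bonded to the ring nitrogen N9, and N9 bears the formal positive charge. The isobutyrate bears its negative charge on O1. On the right you see the ester at O4, the carboxylic acid with the former H4 on O1, and the neutral pyridine. Which bonds must change? O4-C5 forms and H4-O1 forms, while C5-N9 breaks and O4-H4 breaks. In kind, the step is an acyl transfer from an acyl pyridinium ion to an alcohol, with a carboxylate taking the proton.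

What would you say from that alone? The forecaster saw the drawings, the changing bonds, the method and what was asked, and no number. The forecaster pictured the reactants as a tight ion pair, and it reasoned that this pairing would stabilise them strongly. It argued that the acetyl carbon should be highly electrophilic and that the carboxylate should be a strong base in the gas phase. It thought the main cost would be partial loss of the ion-pair attraction and bending of the acetyl group out of plane. The forecaster reasoned that the acyl nitrogen bond in such a cation should be long and weak. It argued mistakenly that the amino group should make the pyridine a good leaving group, when this donor in fact makes it a poorer one, and concluded that C5-N9 should be clearly stretched at the transition state but not fully broken. It expected C5 to approach a tetrahedral geometry there. For the proton, it reasoned that H4 should be substantially removed before an alkoxide-like oxygen could form. It expected the carboxylate to pull hard in the gas phase, so H4 should be advanced toward O1.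

Turn now to the calculation. The neural network potential OrbMol v2 gave both geometries and energies. The potential mimics ωB97M-V with def2-TZVPD. Every electronic energy includes a correction from a small network taught on like steps at the potential's target DFT level. For the energies, gas-phase electronic energy is meant, counted from the minimum on the reactant side; in that minimum the molecules form one complex. How much separates the two sides? The overall change comes out as a -13.8 kcal/mol reaction energy, between the minima at either end, where the products stay together as one complex. And how high is the climb? This step has a 6.0 kcal/mol barrier. The blind forecast of 11.0 kcal/mol for the barrier lay 5.0 kcal/mol too high. The barrier counts from one arrangement and conformer of the partners, and a lower one is not ruled out.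

Next, the bonds. Wiberg bond orders were computed with GFN2-xTB. What of the bond that breaks? The calculation shows C5-N9 at 1.47 Å at the reactant end and C5-N9 at 1.52 Å at the transition state. The guess of 1.75 Å for C5-N9 turned out 0.23 Å too long. The same structure carries a C5-N9 bond order of 0.84.

And the new bond to C5? Here you find O4-C5 of length 1.96 Å in the transition structure and an O4-C5 bond order of 0.33. The ester has an O4-C5 length of 1.36 Å at the end of the path.

Now the proton H4. On the alcohol side you have O4-H4 measuring 1.00 Å at the reactant end and O4-H4 at 1.22 Å at the saddle. Around H4 the bonds carry an O4-H4 bond order of 0.40 and an H4-O1 bond order of 0.43. The carboxylic acid on the right has H4-O1 at 0.98 Å in the path's last minimum. The computed structure shows H4-O1 measuring 1.20 Å at the saddle point. The forecast of 1.12 Å for H4-O1 turned out 0.08 Å too short. Electronic energies include no zero-point energy, while a hydrogen moves in this step. At the end of this path the pyridine has left the carbon; a shallow tetrahedral adduct on the way is not ruled out at the reference level.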